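On seeing `CC(N)(C[CH:2](C)O)[C:6](O)=[O:8]` set beside `CC1(N)C[C:2](C)(O)[C:6]1(O)[OH:8]`, the forecaster thought of a carbonyl group inserting itself into a carbon-hydrogen bond within one molecule. The drawn structures show what has to happen. H2 leaves the carbinol carbon C2 and ends on the carbonyl oxygen O8. C2 becomes joined to the acid carbon C6, so a four-membered carbon ring closes. In the product C6 carries two hydroxyl groups.

The forecaster reasoned that the hydrogen would travel between two atoms that are themselves being linked through C6. It pictured a tight square array of the reacting atoms, and it argued that such an array should be an unfavourable one for a shift of this kind. The forecaster judged that the small ring being made would add to the cost. It thought that giving up the carbonyl double bond would not be repaid by the new carbon-carbon bond. It also thought that the hydroxyl group on C2 would offer no electronic help to a hydrogen moving toward oxygen. The forecaster concluded that the barrier should be very high. The forecaster assumed a costly product, and it inferred that the saddle point would lie late on the path. At that point the breaking bond to hydrogen was expected to be considerably stretched, and the forming bond from oxygen to hydrogen was expected to be already fairly short.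

The geometry of the saddle point comes first. In the optimised structure the reacting atoms C2, H2, O8 and C6 form a ring of four atoms, and the vibrational analysis yields a single imaginary frequency of 2124i cm-1. Within that mode, of the stretching of the three forming and breaking bonds in the imaginary mode, C2-H2 makes up 57%, and of the stretching of the three forming and breaking bonds in the imaginary mode, O8-H2 makes up 43%. The bond that breaks starts from a C2-H2 distance of 1.11 Å at the reactant end of the path. The calculation finds a C2-H2 distance of 1.57 Å at the transition state. On this length, the forecast of 1.42 Å for C2-H2 is 0.15 Å shorter than the calculated value and counts as a hit. The hydrogen's new partner is O8, and the saddle point shows an O8-H2 distance of 1.24 Å. The forecast of 1.25 Å for O8-H2 is 0.01 Å longer than the calculated value and counts as a hit. The ring-closing contact appears there as a C2-C6 distance of 2.04 Å. The optimised product has a C2-C6 distance of 1.57 Å at the product end of the path.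

How far has each bond come at the saddle point? For what follows, bond orders are Wiberg bond orders in the IAO basis and charges are IAO charges, at B3LYP-D3(BJ)/def2-SVP. In these terms, C2-H2 stands at 76% of its change in bond order at the transition state, while O8-H2 stands at 40% of its change in bond order. For the carbon-carbon bond, C2-C6 stands at 40% of its change in bond order. Over all of them, the three forming and breaking bonds have made 52% of their change in bond order on average. As to where the saddle point lies, the blind forecast that the transition state would be late does not hold: the saddle point is central.

The charges on the migrating hydrogen and on the oxygen that receives it can be followed in the same scheme. The hydrogen goes from H2 with a charge of 0.11 e at the reactant end of the path to H2 with a charge of 0.34 e at the transition state. The oxygen goes from O8 with a charge of -0.45 e at the reactant end of the path to O8 with a charge of -0.61 e at the transition state.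

What remains is the energy. Throughout, the level is ωB97M-V/def2-TZVP//B3LYP-D3(BJ)/def2-SVP in the gas phase and the energies are given in electronic energy, unless something else is named; a barrier is counted from the minimum at the reactant end of the path. Across the whole step the computed profile has a reaction energy of 20.5 kcal/mol in electronic energy between the minima at the two ends of the path at ωB97M-V/def2-TZVP//B3LYP-D3(BJ)/def2-SVP in the gas phase. The climb to the four-atom ring comes out as a barrier of 91.4 kcal/mol in electronic energy above the minimum at the reactant end of the path at ωB97M-V/def2-TZVP//B3LYP-D3(BJ)/def2-SVP in the gas phase. Regarding this height, the blind forecast of 72.0 kcal/mol for the barrier in electronic energy above the minimum at the reactant end of the path at ωB97M-V/def2-TZVP//B3LYP-D3(BJ)/def2-SVP in the gas phase lies 19.4 kcal/mol under the calculated value.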